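Take the drawing and read off which groups sit on the reacting atoms: `CC(C)[C:5]1([N+:3](C)(C)[O-:2])CC[CH2:6]1>>CC(C)[C:5]1=[CH:6]CC1.C[N:3](C)[OH:2]`. The step drawn here, read from left to right, is a Cope elimination. What does C5 carry? C5 is a carbon of a cyclobutane ring, and it bears an isopropyl group and the nitrogen N3. That nitrogen has a formal plus charge, two methyl groups and the oxygen O2, which has a formal minus charge: you are looking at an amine oxide. What sits next to C5? C6 is the neighbouring ring carbon, a methylene with two hydrogens, one of them H6. Now the bonds. H6 passes from C6 to O2: H6-C6 breaks and H6-O2 forms. C5-N3 breaks as well, and C6-C5 rises to a double bond. Which molecules do you end with? One is `CC(C)[C:5]1=[CH:6]CC1`, a cyclobutene with the isopropyl group on C5 and one hydrogen on C6. The other is `C[N:3](C)[OH:2]`, a neutral hydroxylamine in which N3 holds the two methyl groups and O2 bears the former H6. The geometries are those optimised in the gas phase, and a solvent model enters by single-point energies on them; the level is B3LYP-D3(BJ)/def2-SVP throughout, and the kind of energy is electronic; each barrier stands above the reactant at its lowest located minimum. This step has a barrier of 22.2 kcal/mol in a conductor-like polarizable continuum model of acetonitrile and one of 20.9 kcal/mol in the SMD (solvation model based on density) continuum model of acetonitrile; the shift with the change of model is -1.3 kcal/mol. With 77 steps of this class counted, the shifts centre on a median of -1.2 kcal/mol, with eight of ten inside -1.6 kcal/mol to -0.8 kcal/mol; this step, itself not counted, lies within that span. When a further step of the class is taken up, the barrier in the conductor-like model of acetonitrile less 1.2 kcal/mol serves as the estimate of the one in the SMD model of acetonitrile; that estimate has a margin of 0.4 kcal/mol (so far does the span reach from its median); the margin is on the shift alone, not on how true either model is. For the step at hand, 22.2 kcal/mol less 1.2 kcal/mol gives 21.0 kcal/mol; the barrier computed in the SMD model of acetonitrile is 20.9 kcal/mol; the two lie 0.1 kcal/mol apart, inside the margin; with nothing taken off the gap would be 1.3 kcal/mol. On the same geometries the more reliable ωB97M-V/def2-TZVP puts this step's gas-phase barrier 10.0 kcal/mol higher than B3LYP-D3(BJ)/def2-SVP does.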